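A cyano group and a methyl group sit on or next to the reacting atoms of the left-hand molecule, and a dimethylamino group sits on a reacting carbon of the other: `C/[N+:5]([CH2-:6])=[CH:8]/C#N.CN(C)[CH:9]=[CH2:7]>>CN(C)[C@@H:9]1[CH2:6][N:5](C)[C@@H:8](C#N)[CH2:7]1`. The step drawn here, read from left to right, is a 1,3-dipolar cycloaddition of an azomethine ylide to an alkene. In `[CH2-:6]/[N+:5](C)=[CH:8]\C#N` the middle atom N5 bears a methyl group and a formal positive charge. One neighbour of N5 is C6, a methylene end with a formal negative charge. The other neighbour is C8, which carries one hydrogen and the cyano group and is joined to N5 by a double bond. In `[CH2:7]=[CH:9]N(C)C` C9 bears one hydrogen and the dimethylamino group, and a double bond joins it to C7, a methylene end. Two bonds form in this step: C8-C7 and C6-C9. C7-C9 and N5-C8 each drop to a single bond. The product `CN(C)[C@H:9]1[CH2:7][C@H:8](C#N)[N:5](C)[CH2:6]1` has a five-membered ring of N5, C6, C9, C7 and C8, with no formal charge on N5 or C6, and C8 and C9 are drawn as stereocentres. The structures are the gas-phase ones throughout, and a solvent model is laid on them in single-point calculations; as its zero a barrier has the separated molecules; barriers are told in electronic energy, at B3LYP-D3(BJ)/def2-SVP. This step has a barrier of 6.1 kcal/mol in the gas phase and one of 8.1 kcal/mol in a conductor-like polarizable continuum model of toluene, a shift of +2.0 kcal/mol with the change of medium. Across the 112 steps counted in this class, the same change of medium shifts the barrier by +1.3 kcal/mol in the median, and by +1.0 kcal/mol to +1.9 kcal/mol in eight of ten; this step is one of the counted; it lies above that span. For a further step that belongs to this class, the barrier in the conductor-like model of toluene is estimated as the one in the gas phase plus 1.3 kcal/mol, the margin being 0.6 kcal/mol, the span's greatest distance from the median; the margin is on the shift alone, not on how true the continuum model is. This step's barrier by the rule is 6.1 kcal/mol plus 1.3 kcal/mol, which is 7.4 kcal/mol; in the conductor-like model of toluene the calculation finds 8.1 kcal/mol, a distance of 0.7 kcal/mol, outside the margin; without the 1.3 kcal/mol of the rule the gap is 2.0 kcal/mol. The path computed for this step runs through the endo saddle point.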